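`COC(=O)[C:2](C(C)=O)=[N+:5]=[N-:9].C/[CH:3]=[CH:4]\OC(F)(F)F`

Let us start with what is on the board. C2, the diazo carbon, carries two groups, an ester group and an acetyl group, and it is joined to N5, with N9 at the end of the chain. On the other molecule, C3 and C4 share a double bond; C3 carries a methyl group and C4 carries a trifluoromethoxy group. We write the step out in full: `COC(=O)[C:2](C(C)=O)=[N+:5]=[N-:9].C/[CH:3]=[CH:4]\OC(F)(F)F>>COC(=O)[C@@:2]1(C(C)=O)[N:5]=[N:9][C@@H:3](C)[C@H:4]1OC(F)(F)F`.

The step drawn here, read from left to right, is a 1,3-dipolar cycloaddition of a diazo compound to an alkene.

Reading the two sides against each other, we see two bonds form, C2-C4 and N9-C3. C4-C3 drops to a single bond, and C2-N5 drops to a single bond. The product holds a ring of five atoms, C2, N5, N9, C3 and C4, and C2 keeps its ester and acetyl groups.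

At the saddle point, the reacting atoms form a ring of five atoms. That saddle point and the minima on both sides are optimised at B3LYP-D3(BJ)/def2-SVP, and every other level we take up is a single point on those geometries. So we have questions for the board. How high does the saddle point stand above the two separated molecules? How far does that number differ from level to level? And what does each level say of the product against the reactants?

One convention before we write anything down: what follows is electronic energy at B3LYP-D3(BJ)/def2-SVP in the gas phase, with each barrier counted from the separated molecules, wherever nothing else is named.

We start with the level of the optimisation, which gives a barrier of 18.4 kcal/mol at B3LYP-D3(BJ)/def2-SVP in the gas phase, in electronic energy, above the separated molecules. Swapping one basis set for another, we write down, on those same geometries, a barrier of 16.9 kcal/mol at B3LYP-D3(BJ)/6-31G(d)//B3LYP-D3(BJ)/def2-SVP in the gas phase, in electronic energy, above the separated molecules. Another functional with another basis set comes next, with a barrier of 23.1 kcal/mol at PBE0-D3(BJ)/def2-TZVP//B3LYP-D3(BJ)/def2-SVP in the gas phase, in electronic energy, above the separated molecules. A third functional on our list brings a barrier of 28.1 kcal/mol at ωB97X-D/def2-TZVP//B3LYP-D3(BJ)/def2-SVP in the gas phase, in electronic energy, above the separated molecules.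

Now the other end of the path, in the same order of levels. The level of the optimisation gives a reaction energy of -19.3 kcal/mol at B3LYP-D3(BJ)/def2-SVP in the gas phase, in electronic energy, between the separate, relaxed molecules of the two sides. The basis-set swap yields a reaction energy of -22.4 kcal/mol at B3LYP-D3(BJ)/6-31G(d)//B3LYP-D3(BJ)/def2-SVP in the gas phase, in electronic energy, between the separate, relaxed molecules of the two sides. The second functional on our list brings a reaction energy of -21.0 kcal/mol at PBE0-D3(BJ)/def2-TZVP//B3LYP-D3(BJ)/def2-SVP in the gas phase, in electronic energy, between the separate, relaxed molecules of the two sides. The third one comes out with a reaction energy of -19.5 kcal/mol at ωB97X-D/def2-TZVP//B3LYP-D3(BJ)/def2-SVP in the gas phase, in electronic energy, between the separate, relaxed molecules of the two sides.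

We return to the saddle point and write down the distance of each level from the one that found the structures, in the order we have been using. Beginning with the basis-set swap, set against B3LYP-D3(BJ)/def2-SVP, B3LYP-D3(BJ)/6-31G(d)//B3LYP-D3(BJ)/def2-SVP lowers the barrier, counted from the separated molecules, by 1.5 kcal/mol; both barriers are in electronic energy in the gas phase. Turning to the second functional, set against B3LYP-D3(BJ)/def2-SVP, PBE0-D3(BJ)/def2-TZVP//B3LYP-D3(BJ)/def2-SVP raises the barrier, counted from the separated molecules, by 4.7 kcal/mol; both barriers are in electronic energy in the gas phase. And for the third functional on our list, set against B3LYP-D3(BJ)/def2-SVP, ωB97X-D/def2-TZVP//B3LYP-D3(BJ)/def2-SVP raises the barrier, counted from the separated molecules, by 9.7 kcal/mol; both barriers are in electronic energy in the gas phase.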